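`CC[N:4]=[N+:2]=[N-:9].CCCC[C:7]#[CH:5]>>CCCC[c:7]1[n:9][n:2][n:4](CC)[cH:5]1`

`C=C[N:4]=[N+:2]=[N-:9].CCCC[C:7]#[CH:5]>>C=C[n:4]1[n:2][n:9][c:7](CCCC)[cH:5]1`

The pair shown is made of two reactions of a single class: from left to right as drawn, a 1,3-dipolar cycloaddition of an azide to an alkyne each time.

The ethyl member and the vinyl member start from the same alkyne, whose triple bond joins C5, which carries a hydrogen, to C7, which carries a butyl chain. The second molecule on each left-hand side is an azide, a straight chain of three nitrogens, N4, N2 and N9, drawn with a positive charge on N2 and a negative charge on N9. Each right-hand side is a single molecule built around a five-membered triazole ring, which runs C5, C7, N9, N2, N4 and back to C5. Two bonds are new on that side: N4-C5 and N9-C7. Every pair of atoms bonded on the left stays bonded on the right, but the triple bond between C5 and C7 is gone, and that pair now shares a ring bond. The drawn charges on N2 and N9 are gone as well. The one group that changes is the substituent on N4: an ethyl group in the ethyl member, a vinyl group in the vinyl member. On each side that group sits directly on N4, an atom whose bonds change: at the end of the azide chain on the left, and on a ring nitrogen between N2 and C5 on the right.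

One definition serves both members: right-hand side less left-hand side, taken between the separate, relaxed molecules of the two sides; structures are not part of the comparison: reactants and products are those of B3LYP-D3(BJ)/def2-SVP, and so are the harmonic frequencies; lower means more negative or less positive, and a lower member is named only where the two differ by more than 1.0 kcal/mol; the four reaction energies are computed at B3LYP-D3(BJ)/def2-SVP for the gas phase; in the free energies the temperature is 298.15 K and each molecule is an ideal gas at 1 atm; both reactions join two molecules into one; the entropy lost with the free motion of two molecules enters only the free energy, with a plus sign.

In electronic energy the ethyl member shows a reaction energy of -74.9 kcal/mol, the vinyl member one of -71.7 kcal/mol, so that the ethyl member lies 3.2 kcal/mol lower.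

The ethyl member has a reaction energy of -57.4 kcal/mol in free energy, the vinyl member one of -54.2 kcal/mol; the difference comes to 3.2 kcal/mol, and the lower value belongs to the ethyl member.

The vinyl member's reaction energy less the ethyl member's equals the energy of an exchange on paper, in which the vinyl member's reaction runs forwards and the ethyl member's backwards.

The ethyl member's reaction energy shifts by +17.5 kcal/mol between electronic energy and free energy; the vinyl member's shifts by +17.5 kcal/mol: the difference stays at +3.2 kcal/mol, the same to the tenth.

In this class, where 420 pairs of 327 reactions are counted, by size, reaction energies shift by 18.2 kcal/mol in the median and differences change by 0.4 kcal/mol; eight in ten differences change by no more than 0.8 kcal/mol; for the 264 pairs that can be ranked in electronic energy, the ranking in free energy is the same in 225, reversed in none and too close to call in 39; that count includes this pair.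

For one more pair from the class, the difference in electronic energy serves as the estimate in free energy, to within 0.8 kcal/mol eight times out of ten; in 225 of the 264 ranked pairs the lower member stays the same; the 0.4 kcal/mol of a difference compares with 18.2 kcal/mol for a reaction energy on its own: at least double; agreement between the two settings is counted; the accuracy of the harmonic treatment is a separate matter.

The rule holds exactly here: the difference is the same to the tenth at both settings; and the ethyl member keeps the lower reaction energy from electronic energy to free energy.

How often such an estimate holds was counted on some computed cases of the class; for further cases it may hold less often.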